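A: Start from the drawing, `c1coc([C@H:4]([CH2:5][CH:8]=[CH2:6])[CH:3]=[CH2:1])c1`. C4 is the carbon that carries the furyl ring. It also carries a vinyl group, C3 and C1, and an allyl group made of C5, C8 and C6.

B: Then two terminal alkenes are joined through C4 and C5. Which bonds have to change to reach `c1coc(/[CH:4]=[CH:3]\[CH2:1][CH2:6][CH:8]=[CH2:5])c1`?

A: C6-C1 forms between the two methylene ends. C5-C4 breaks. C4-C3 rises to a double bond and C8-C5 rises to a double bond. C3-C1 drops to a single bond and C6-C8 drops to a single bond.

B: And where does the furyl ring stand in the product?

A: Still on C4, which now belongs to an alkene, so the new double bond is attached directly to the ring. C5 has become a terminal methylene carbon.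

B: What shape does the saddle point take?

A: The reacting atoms form a ring of six atoms there, and the calculation finds it as a boat. Saddle point and minima were optimised at B3LYP-D3(BJ)/def2-SVP; the other levels are single points on those structures.

B: Then my questions are these. How high is the barrier, and how does the number differ from level to level? Give me the convention before any energy.

A: For the energies, what follows is electronic energy at B3LYP-D3(BJ)/def2-SVP in the gas phase wherever nothing else is named, with each barrier counted from the reactant at its lowest located minimum.

B: Shifts before totals. Keep the method and exchange the basis set: what happens?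

A: In that case, set against B3LYP-D3(BJ)/def2-SVP, B3LYP-D3(BJ)/6-31G(d)//B3LYP-D3(BJ)/def2-SVP moves the barrier, counted from the reactant at its lowest located minimum, by 0.1 kcal/mol, which counts as about the same, both in electronic energy in the gas phase.

B: And with the remaining level?

A: There, set against B3LYP-D3(BJ)/def2-SVP, M06-2X/def2-TZVP//B3LYP-D3(BJ)/def2-SVP raises the barrier, counted from the reactant at its lowest located minimum, by 7.5 kcal/mol, both in electronic energy in the gas phase.

B: Now the barriers themselves, in the same order.

A: For this saddle point, keeping the structures of the saddle point and of the minima on both sides as B3LYP-D3(BJ)/def2-SVP gave them, the barrier in electronic energy above the reactant at its lowest located minimum in the gas phase is 34.5 kcal/mol at B3LYP-D3(BJ)/def2-SVP, 34.6 kcal/mol at B3LYP-D3(BJ)/6-31G(d) and 42.0 kcal/mol at M06-2X/def2-TZVP.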